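`[F:2][C:8][F:4].CC[C:7]#[C:6]N(C)C(C)=O`

Start with what sits where. C8 carries two fluorine atoms and nothing else. C7 carries an ethyl group. C6 carries a nitrogen, and that nitrogen bears a methyl group and an acetyl group. C6 and C7 are joined by a triple bond. The nitrogen stands on one end of that triple bond and the ethyl group on the other. Here is the step: `[F:2][C:8][F:4].CC[C:7]#[C:6]N(C)C(C)=O>>CC[C:7]1=[C:6](N(C)C(C)=O)[C@:8]1([F:2])[F:4]`. The step drawn here, read from left to right, is an addition of a singlet carbene to an alkyne (a cyclopropene forms). Two bonds must form, C8-C7 and C8-C6. The drawn product holds a three-membered ring with a double bond in it. C6 keeps its nitrogen. C7 keeps its ethyl group. Both fluorine atoms stay on C8.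

I take the forecaster's reasoning one step at a time. The forecaster reasoned that the nitrogen lone pair would push density through C6 onto C7. It reasoned that C7 would be the nucleophilic end. The forecaster pictured the empty orbital on C8 meeting C7 first. The lone pair on C8 should then reach toward C6 as the carbene turns in. C8-C7 was expected to change before C8-C6. C8-C6 should catch up at ring closure. The forecaster argued that ring closure would relieve the charge at C6 directly, so no intermediate should appear. One stage with a single transition state was expected. The forecaster thought that the fluorine lone pairs would calm the carbene. Bending the linear alkyne should cost energy as well. The forecaster concluded that the transition state would be central.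

Now I need numbers. What follows is electronic energy at B3LYP-D3(BJ)/def2-SVP in the gas phase wherever nothing else is named, with each barrier counted from the complex of the two partners. Bond orders are Wiberg bond orders in the IAO basis.

I begin with C8 and its distances to C7 and C6. At 2% of the stretch of the path in which the bonds change the electronic energy at B3LYP-D3(BJ)/def2-SVP in the gas phase is 2.4 kcal/mol above the complex of the two partners, with C8-C7 at 2.70 Å (bond order 0.10), C8-C6 at 2.51 Å (0.09).

Where does the transition state lie? The transition state comes at 35% of the stretch of the path in which the bonds change. The blind forecast that the transition state would be central does not hold: the two forming bonds have made 33% of their change in bond order at the transition state, on average: by that measure (under 40% early, over 60% late) it is early; where it lies on the way, in per cent of the stretch, is another measure.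

Do C8-C7 and C8-C6 change together or one after the other? The blind forecast that C8-C7 would change before C8-C6 along the path has the numbers given here leaning against it: the bond orders start about level, but the distances and the later bond orders put C8-C6 ahead, though not by enough on every measure for a firm call.

How high is the climb? The calculation finds a barrier in electronic energy above the complex of the two partners at ωB97M-V/def2-TZVP//B3LYP-D3(BJ)/def2-SVP in the gas phase that comes to 11.2 kcal/mol. Along the path itself I read a barrier in electronic energy above the complex of the two partners at B3LYP-D3(BJ)/def2-SVP in the gas phase that comes to 6.8 kcal/mol. The blind forecast of 12.0 kcal/mol for the barrier in electronic energy above the complex of the two partners at B3LYP-D3(BJ)/def2-SVP in the gas phase lies 5.2 kcal/mol over the calculated value.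

Then the shape of the path. The blind forecast that the path would run in one stage holds: along the path the bonds change in one stage.

I turn to C8-C7 and C8-C6 on the far side of the top. At 96% of the stretch of the path in which the bonds change the electronic energy at B3LYP-D3(BJ)/def2-SVP in the gas phase is 26.1 kcal/mol below the complex of the two partners, with C8-C7 at 1.61 Å (bond order 0.87), C8-C6 at 1.41 Å (1.03). The point at 96% of that stretch is not the path's end: its energy stands 29.7 kcal/mol above the minimum at the product end of the path. The step carries a -55.8 kcal/mol reaction energy in electronic energy between the minima at the two ends of the path at B3LYP-D3(BJ)/def2-SVP in the gas phase.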